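`CCO[C:5]1=[CH:2][CH:1]=[CH:4][C@@:6]1(C)[C:8](=O)OC`

The bond to be made is C8-C5 and the bond to be broken is C8-C6, as drawn in `CCO[C:5]1=[CH:2][CH:1]=[CH:4][C@@:6]1(C)[C:8](=O)OC>>CCO[C@:5]1([C:8](=O)OC)[CH:2]=[CH:1][CH:4]=[C:6]1C`. The reactant, `CCOC1=CC=C[C@@]1(C)C(=O)OC`, and the product, `CCO[C@]1(C(=O)OC)C=CC=C1C`, are isomers, each built on a ring of five carbon atoms. As drawn, from left to right, this step is a [1,5]-sigmatropic shift of an acyl group around a cyclopentadiene ring.

Read atom by atom, the ring of the reactant runs C5, C2, C1, C4, C6 and closes back on C5. C5 carries an ethoxy group through its oxygen and is doubly bonded to C2, and C1 is doubly bonded to C4. C6 is the one saturated ring atom. It bears a methyl group and C8, the carbonyl carbon of a methyl ester; bound to four carbon atoms and to no hydrogen, it is drawn as a stereocentre. C2, C1 and C4 each carry one hydrogen on both sides of the reaction, and none of them bears a substituent.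

C8 keeps its carbonyl oxygen and its methoxy group on both sides, so the ester group moves as a unit. On the left C8 is bonded to C6, on the right to C5. These two atoms are ring neighbours: the group starts on the carbon that holds the methyl group and ends on the carbon that holds the ethoxy group.

In the product, C5 is the saturated ring atom. It bears the ethoxy group and the ester group, and the stereocentre is now drawn there. C6 keeps its methyl group and is now a doubly bonded ring carbon.

The double bonds of the ring change places with the ester group. C5-C2 drops to a single bond. C1-C4 drops to a single bond. C2-C1 rises to a double bond. C6-C4 rises to a double bond. The diene of the reactant runs over C5, C2, C1 and C4; the diene of the product runs over C2, C1, C4 and C6. Of the two ring substituents that stay in place, the ethoxy group thus goes from a doubly bonded carbon to a saturated one, and the methyl group goes from a saturated carbon to a doubly bonded one.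

At B3LYP-D3(BJ)/def2-SVP in the gas phase: electronic energies, counted from the minimum at the reactant end of the path; a bond's progress is the share made of its change in Wiberg bond order between the path's two ends. The barrier comes to 33.7 kcal/mol, the reaction energy to +10.0 kcal/mol. The saddle point has C8-C5 at 1.92 Å (bond order 0.41) and C8-C6 at 1.96 Å (bond order 0.38). 53%: so far, on the mean, the two forming and breaking bonds have come at the saddle point; over 97 steps of the class, computed alike, the median is 50%, and the middle eight tenths run from 48% to 52%: this step lies at the upper edge of that span, within a point of its end. Up to a reaction energy of -1.7 kcal/mol, their median, these steps make up the half with the lower reaction energies, with saddle points at a median of 49%; the other half at 50%: within a point of each other: in this class the two halves do not part; this step is of the half with the higher reaction energies. Its class beside two others computed alike, in the order of their median reaction energies; each gives that median and the median of how far the bonds have come at the saddle points: 258 steps of the kind a 1,3-dipolar cycloaddition of an azomethine ylide to an alkene: -43.0 kcal/mol, 27%; 75 steps of the kind a transfer of two hydrogens from formic acid to an imine, drawn as one step: -19.4 kcal/mol, 50%; this step's own class, 97 steps: -1.7 kcal/mol, 50%. Eight of ten or more of the steps of this step's class keep within 2 points of its median; allow for as much on a next step of the class.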